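The forecaster thought at once of a four-electron ring closure of a conjugated diene. The structures show what is meant. In the reactant `N/[C:7](O)=[C:8](\N)[CH:5]=[CH2:9]` four carbons stand in a row, C9, C5, C8 and C7. The end carbon C7 carries an amino group and a hydroxyl group, C8 carries a second amino group, and C9 is an unsubstituted methylene end. In the product `N[C@@:7]1(O)[CH2:9][CH:5]=[C:8]1N` the two ends are joined, so the four carbons make a four-membered ring. C7-C9 forms. C7-C8 drops to a single bond, C8-C5 rises to a double bond, and C5-C9 drops to a single bond.

The forecaster reasoned that the three heteroatom groups are conjugated with the diene in the reactant, and that this conjugation would be given up at the saturated C7 of the product. It reasoned that closing a small ring should cost energy in any case, so the product should lie above the reactant. The forecaster concluded that the transition state would therefore be late. For the barrier, the forecaster argued that the unsubstituted parent closure should set the scale. It thought that the groups at the chain end would ease the twisting of the terminal carbons, and that the lost conjugation would offset this help. The guessed barrier should thus stay close to the parent value. For the new bond, the forecaster assumed a distance usual for ring closures of this kind, and it expected a late geometry to pull that distance in somewhat.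

Now the calculation. Concerning geometry, the saddle point has C7-C9 at 2.23 Å at the transition state, and the closed ring has C7-C9 at 1.59 Å at the product end of the path. For the electronic side, the bond orders are of Wiberg's kind, in the IAO basis and the charges are IAO charges, at B3LYP-D3(BJ)/def2-SVP. The calculation gives C7-C9 with a bond order of 0.47 at the transition state, and C7-C9 stands at 46% of its change in bond order. Around the ring it gives C7-C8 with a bond order of 1.12, C8-C5 with a bond order of 1.53 and C5-C9 with a bond order of 1.31. As for the course of the path, along the path the bonds change in one stage. The charges at the two ends of the chain are 0.31 e on C7 at the reactant end of the path and -0.38 e on C9. At the saddle point the calculation gives 0.30 e on C7 at the transition state and -0.38 e on C9.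

For the energies, the level is ωB97M-V/def2-TZVP//B3LYP-D3(BJ)/def2-SVP in the gas phase and the energies are given in electronic energy, unless something else is named; a barrier is counted from the minimum at the reactant end of the path. The calculation gives a reaction energy of 6.0 kcal/mol in electronic energy between the minima at the two ends of the path at ωB97M-V/def2-TZVP//B3LYP-D3(BJ)/def2-SVP in the gas phase. The climb to the saddle point comes out as a 41.1 kcal/mol barrier in electronic energy above the minimum at the reactant end of the path at ωB97M-V/def2-TZVP//B3LYP-D3(BJ)/def2-SVP in the gas phase.

The verdicts go item by item. On the height of the climb, the blind forecast of 41.0 kcal/mol for the barrier in electronic energy above the minimum at the reactant end of the path at ωB97M-V/def2-TZVP//B3LYP-D3(BJ)/def2-SVP in the gas phase came out 0.1 kcal/mol too low, which counts as a hit. On the distance between the chain ends, the blind forecast of 2.08 Å for C7-C9 at the transition state came out 0.15 Å too short, which counts as a hit. On the place of the saddle point along the path, the blind forecast that the transition state would be late does not hold: the saddle point is central.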